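A: Two reactions to set side by side, `C[CH2:9][CH:11]=O.N/[CH:2]=[CH:6]\N>>C[CH2:9][CH:6](N)[CH:2](N)[CH:11]=O` and `[cH:7]1[c:4]([NH2:10])[nH:12][nH:3]1>>[CH:7](/[C-:4]=[NH2+:10])=[NH+:3]/[NH-:12]`: the first reaction and the second reaction. They share no molecule.
B: Take the first reaction. What goes in?
A: Two molecules. `C[CH2:9][CH:11]=O` is propanal: a methyl group, the methylene carbon C9, and the aldehyde carbon C11 with its oxygen. `N/[CH:2]=[CH:6]\N` is an ethene with an amino group on each of its carbons, C2 and C6, which are joined by a double bond.
B: And the product `C[CH2:9][CH:6](N)[CH:2](N)[CH:11]=O` is one chain. Where has the alkene gone?
A: Between C9 and C11. C9-C11 breaks; that was the bond from the ethyl group to the formyl group. C9-C6 forms, and C11-C2 forms. C6-C2 drops to a single bond.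
B: The ethyl group then ends on C6 and the formyl group on C2, and each of these two carbons keeps its amino group?
A: Yes. The product chain counts five carbons from the methyl group to the aldehyde, with two amino groups on neighbouring carbons. The carbonyl group is there at the start and at the end, and every hydrogen stays on the atom that bore it. All the bonds that change run between carbon atoms.
B: Which atoms meet at the saddle point?
A: C9, C6, C2 and C11: the reacting atoms form a ring of four atoms.
B: How high is that saddle point, and in which kind of energy? Give me the conventions before any number.
A: The level is ωB97M-V/def2-TZVP on geometries from B3LYP-D3(BJ)/def2-SVP in the gas phase throughout; the first reaction's barriers are counted from the separated molecules, the second's from the minimum at the reactant end of the path. The frequencies at B3LYP-D3(BJ)/def2-SVP give the zero-point and thermal terms; the temperature is 298.15 K.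
B: Now the first reaction, kind of energy by kind of energy.
A: From electronic energy to free energy, the first reaction's barrier in kcal/mol reads 48.1, 50.0 (zero-point energy added), 48.6 (enthalpy), 63.8 (free energy, harmonic, 1 atm), 61.9 (free energy, low modes after Grimme, 1 M).
B: On to the second reaction. What is `[cH:7]1[c:4]([NH2:10])[nH:12][nH:3]1`?
A: One molecule, and a small one. It is a ring of four atoms: two carbons, C7 and C4, and two nitrogens, N12 and N3, each nitrogen bearing a hydrogen. C4 carries an amino group outside the ring, with the nitrogen N10. C7 bears a hydrogen.
B: Which ring bond goes?
A: N12-C4 breaks, and with that the ring is open. Nothing leaves. The product `[CH:7](/[C-:4]=[NH2+:10])=[NH+:3]/[NH-:12]` is a single chain that runs N10, C4, C7, N3, N12.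
B: What else is drawn differently at the end?
A: C4-N10 rises to a double bond. C7 and N3 are drawn with a double bond between them. Formal charges stand where there were none: positive on N10 and N3, negative on C4 and N12. No bond forms in this reaction, and here too every hydrogen stays where it was.
B: And its barrier, in the same five kinds of energy?
A: The second reaction's barrier in kcal/mol: electronic energy 41.6; with zero-point energy 40.5; enthalpy 40.3; free energy (harmonic, 1 atm) 40.7; free energy (low modes after Grimme, 1 M) 40.7.
B: Back to the two drawings. Where are the two reactions alike?
A: Both end in one open chain, both involve amino groups next to a carbon-carbon double bond, and in both a ring of four atoms plays a part: at the saddle point in one case, in the starting molecule in the other.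
B: And where are they unlike?
A: In much. One builds a chain out of two neutral molecules and leaves a neutral product; the other opens a ring and leaves a chain drawn with four formal charges. One changes bonds among carbons; the other cuts a carbon-nitrogen bond. One has an oxygen, the other has none.
B: Count the molecules for me.
A: Counting what goes in, two molecules go into the first reaction, one into the second reaction; in neither is a hydrogen among the atoms whose bonds form or break.
B: What does zero-point energy do to each barrier?
A: In the calculation, zero-point energy shifts the second reaction's barrier by -1.1 kcal/mol and the first reaction's by +1.9 kcal/mol; 3.0 kcal/mol lies between the two steps, and the lower one is the second reaction's.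
B: Which of the steps between the kinds of energy weighs heaviest in each?
A: Looking along each series, the step that moves the barrier most is the entropy term in the first reaction (+15.2 kcal/mol) and zero-point energy in the second (-1.1 kcal/mol).
B: Then look at the step that leaves the enthalpy.
A: Computed for both, going from enthalpy to free energy (harmonic, 1 atm) moves the first reaction's barrier by +15.2 kcal/mol and the second reaction's by +0.4 kcal/mol: the first reaction's step is the higher by 14.8 kcal/mol.
B: The final entry of each series uses another standard state. What does that change?
A: At 298.15 K a move of the standard state from 1 atm to 1 M takes 1.9 kcal/mol (RT ln 24.46) off a free-energy barrier where two molecules become one saddle point, as in the first reaction; where one species goes in, as in the second reaction, it changes nothing.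
B: Which barrier stands above the other, and by what gap?
A: With the two series side by side, the first reaction's barrier is the higher in both: by 6.5 kcal/mol in electronic energy and by 21.2 kcal/mol in free energy (low modes after Grimme, 1 M), a gap wider by 14.7 kcal/mol.
B: Is this pair alone in that?
A: Among the computed pairs, the step from enthalpy to free energy is the higher for the reaction from two molecules, as in 100 of 100 pairs of this kind.
A: At the saddle point the two partners are one structure: what were free motions of two whole molecules are vibrations of one; that costs entropy, and so free energy at 298.15 K.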